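`CC(C)/[CH:8]=[S+:7]/[O-:2].C[C:3](C1CC1)=[CH2:1]`

Bonds to make here: C8-C3 and O2-C1, in the reaction as drawn, `CC(C)/[CH:8]=[S+:7]/[O-:2].C[C:3](C1CC1)=[CH2:1]>>CC(C)[C@H:8]1[S:7][O:2][CH2:1][C@@:3]1(C)C1CC1`. As drawn, from left to right, this step is a 1,3-dipolar cycloaddition of a sulfine (a thiocarbonyl oxide) to an alkene. On the order side, C8-S7 drops to a single bond and C3-C1 drops to a single bond. Nothing is drawn as broken outright, and the S7-O2 bond is drawn single on both sides of the arrow.

The sulfine `CC(C)/[CH:8]=[S+:7]/[O-:2]` is a chain of three atoms: C8, S7, O2. C8 carries one hydrogen and an isopropyl group and is double-bonded to S7. S7 has the formal positive charge and O2 the formal negative charge, and O2 has no further bond. Note to self: S7 is the middle atom, and the two chain ends, C8 and O2, are the atoms that get new bonds.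

The alkene `[CH2:1]=[C:3](C)C1CC1` has two reacting carbons. C1 is a terminal methylene with two hydrogens. C3 has no hydrogen and carries a methyl group and a cyclopropyl group. The three-membered ring hangs on C3, and none of its carbons is on the list of changing bonds.

The pairing to keep straight: C8 bonds to the substituted carbon C3, and O2 bonds to the methylene end C1. At the saddle point the reacting atoms form a ring of five atoms, and the shape there is exo.

New in the product `CC(C)[C@H:8]1[S:7][O:2][CH2:1][C@@:3]1(C)C1CC1` is a saturated five-membered ring with S7 and O2 side by side, and the formal charges are gone. C8 now bears its hydrogen, the isopropyl group, S7 and C3. C3 now bears the methyl group, the cyclopropyl group, C1 and C8. Both are stereocentres, drawn with a defined configuration.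

Barriers from the separated molecules, in electronic energy, in the gas phase, on geometries optimised at B3LYP-D3(BJ)/def2-SVP. -12.5 kcal/mol: by so much this step's barrier moves from B3LYP/def2-SVP, 24.0 kcal/mol, to B3LYP-D3(BJ)/def2-SVP, 11.5 kcal/mol. The class's own record, 423 steps computed alike: a median move of -10.3 kcal/mol, eight of ten from -12.4 kcal/mol to -8.1 kcal/mol: this step lies under the lower end of that span. The barrier at B3LYP/def2-SVP with the class's median added came within 2.2 kcal/mol of the barrier at B3LYP-D3(BJ)/def2-SVP in eight of ten or more of these steps: allow for as much on a next step of the class. This step's own sum, 13.7 kcal/mol, misses its barrier at B3LYP-D3(BJ)/def2-SVP by 2.2 kcal/mol: within the allowance. The def2-SVP basis is too small for the bonds of oxidised sulfur. B3LYP-D3(BJ)/def2-SVP puts this step's barrier too low: on the same geometries ωB97M-V/def2-TZVP gives 23.3 kcal/mol.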